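What stands on the atoms that react? In `CC[C:6](C)=[N+:2]=[N-:8]` the diazo carbon C6 carries an ethyl and a methyl group, and N8 is the terminal nitrogen. In `N#CC[C:3]#[CH:9]` the alkyne end C9 bears a hydrogen, and the internal carbon C3 bears the cyanomethyl group. The partner of the other member, `c1cc([C:3]#[CH:9])ccn1`, differs in that one position: its C3 bears a 4-pyridyl ring. The step as drawn is `CC[C:6](C)=[N+:2]=[N-:8].N#CC[C:3]#[CH:9]>>CC[C@:6]1(C)[N:2]=[N:8][CH:9]=[C:3]1CC#N`. C6-C3 forms, N8-C9 forms, and a five-membered ring closes. The varied group therefore stands directly on an atom that gains a new bond.

What should such a change do? The forecaster reasoned that the diazo compound would react through its filled orbital. It argued that the 4-pyridyl ring would lower the empty orbital of the alkyne by conjugation and would spread the charge building up on C3. The forecaster thought that the cyanomethyl group would help only through induction, with a saturated carbon insulating it from the triple bond. The forecaster concluded that the 4-pyridyl member would have the lower barrier and that a definite gap would separate the two.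

Unless something else is named, an energy here is an electronic energy at ωB97M-V/def2-TZVP on geometries from B3LYP-D3(BJ)/def2-SVP in the gas phase and a barrier is counted from the separated molecules. Concerning the order of the two members, the blind forecast that the 4-pyridyl member would have the lower barrier holds: the barrier in electronic energy above the separated molecules at ωB97M-V/def2-TZVP//B3LYP-D3(BJ)/def2-SVP in the gas phase for the 4-pyridyl member, 10.2 kcal/mol, is lower than that for the cyanomethyl member, 11.6 kcal/mol. The blind forecast of 2.0 kcal/mol for the gap by which the 4-pyridyl member would lie below the other, both barriers taken in electronic energy above the separated molecules at ωB97M-V/def2-TZVP//B3LYP-D3(BJ)/def2-SVP in the gas phase, came out 0.6 kcal/mol too large, which counts as a hit. Stated as a plain difference, the barrier in electronic energy above the separated molecules at ωB97M-V/def2-TZVP//B3LYP-D3(BJ)/def2-SVP in the gas phase of the 4-pyridyl member lies 1.4 kcal/mol below that of the cyanomethyl member.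

A barrier alone says nothing about the bonds, and each transition state has to be inspected too. Bond orders are Wiberg bond orders in the IAO basis, at B3LYP-D3(BJ)/def2-SVP. The group stands on C3. The bond to ask about is C6-C3, then N8-C9. How do the two compare in the 4-pyridyl member? N8-C9 and C6-C3 are about equally far along at the transition state of the 4-pyridyl member. What do the two members show when set side by side? The two members are about the same in the mean share of their change in bond order that the two forming bonds have made, the share of its change in bond order that C6-C3 has made, the share of its change in bond order that N8-C9 has made and the synchronicity, all at the transition state. Where on the path does the saddle point stand? The transition state is early in both members.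

Where does the step end? The reaction energy in electronic energy between the separate, relaxed molecules of the two sides at ωB97M-V/def2-TZVP//B3LYP-D3(BJ)/def2-SVP in the gas phase for the 4-pyridyl member, -60.1 kcal/mol, is higher than that for the cyanomethyl member, -62.8 kcal/mol.

A sceptic has one more question: what do the two barriers come to at the level used for the geometries? The barrier in electronic energy above the separated molecules at B3LYP-D3(BJ)/def2-SVP in the gas phase for the 4-pyridyl member, 6.8 kcal/mol, is lower than that for the cyanomethyl member, 8.2 kcal/mol.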